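`CC(C)[N+:9]([BH-:6](C)C)=[CH2:5]`

H6-C5 forms and B6-H6 breaks across `CC(C)[N+:9]([BH-:6](C)C)=[CH2:5]>>CC(C)[N:9]([B:6](C)C)[CH3:5]`. As drawn, from left to right, this step is a hydride shift from boron to carbon in the Lewis adduct of a borane and an imine. The step starts from the Lewis adduct of the borane and the imine, and the B-N bond stays; the saddle point and the path are computed here for that adduct alone, in the gas phase.

Left side, for my notes: one molecule. N9 carries a formal plus charge, an isopropyl group, a double bond to the methylene end C5 and a single bond to B6. B6 carries a formal minus charge, two methyl groups and H6. Right side: again one molecule, this time with no formal charges. H6 has passed from B6 to C5, and C5-N9 drops to a single bond. C5 is now a methyl carbon on N9, and N9 has three single bonds, to C5, to B6 and to the central carbon of the isopropyl group. B6 has three neighbours, N9 and two methyl carbons, and carries no hydrogen.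

A reaction energy is the difference between the reactant and the product, each at its lowest located minimum; the geometries come from B3LYP-D3(BJ)/def2-SVP and stay the same at both levels; the energies are electronic, in the gas phase. From B3LYP-D3(BJ)/def2-SVP to B3LYP-D3(BJ)/def2-TZVP this step's reaction energy goes from -33.7 kcal/mol to -32.3 kcal/mol, a shift of +1.4 kcal/mol. For this class (90 counted steps), the shift has its median at +1.3 kcal/mol; +0.9 kcal/mol to +1.6 kcal/mol holds eight of ten; among those counted, this step lies inside that span. On a further step of the class, the reaction energy at B3LYP-D3(BJ)/def2-TZVP is estimated as the one at B3LYP-D3(BJ)/def2-SVP plus 1.3 kcal/mol, with a margin of 0.4 kcal/mol (how far the span above reaches from its median); that margin is on the change of level alone. This step by the rule: -33.7 kcal/mol plus 1.3 kcal/mol comes to -32.4 kcal/mol; the value computed at B3LYP-D3(BJ)/def2-TZVP is -32.3 kcal/mol, 0.1 kcal/mol away, inside the margin.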